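`CC(C)/[CH:5]=[S+:8]/[O-:4].CS[C:2](C)=[CH2:6]`

What happens, bond by bond, when this sulfine meets this alkene, and where along the way does the top of the climb lie?

Begin with the ring of five atoms in which the bonds change: C5, S8, O4, C6 and C2. The reaction as drawn is `CC(C)/[CH:5]=[S+:8]/[O-:4].CS[C:2](C)=[CH2:6]>>CS[C@:2]1(C)[C@@H:5](C(C)C)[S:8][O:4][CH2:6]1`. As drawn, from left to right, this step is a 1,3-dipolar cycloaddition of a sulfine (a thiocarbonyl oxide) to an alkene. This sulfine has two forms, and this step starts from the one with the larger group on carbon across from the oxygen; its barrier and reaction energy count from that form alone.

Now read the two partners atom by atom. In the sulfine, C5 carries a hydrogen and an isopropyl group and is doubly bonded to S8, and S8 carries O4; the drawing puts the positive formal charge on S8 and the negative one on O4. In the alkene, C2 carries a methyl group and a methylthio group, and it is doubly bonded to C6, the methylene end. Two bonds form: C5-C2 joins the carbon of the sulfine to the substituted alkene carbon, and O4-C6 joins the oxygen to the methylene end. C5-S8 drops to a single bond, and C2-C6 drops to a single bond. The drawn product has a five-membered ring holding one sulfur, one oxygen and three carbons, with the formal charges gone. The transition state in the calculation is endo, with methyl as the reference group on the alkene.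

With the structures read, follow the path from the reactant end. Unless something else is named, an energy here is an electronic energy at B3LYP-D3(BJ)/def2-SVP in the gas phase and a barrier is counted from the complex of the two partners. By bond order is meant the Wiberg bond order in the IAO basis.

Look at C5-C2 and O4-C6, the two new bonds. At 2% of the stretch of the path in which the bonds change, the electronic energy at B3LYP-D3(BJ)/def2-SVP in the gas phase is 8.2 kcal/mol above the complex of the two partners, with C5-C2 at 2.76 Å (bond order 0.05), O4-C6 at 2.53 Å (0.07).

Where does the transition state lie? The transition state comes at 49% of the stretch of the path in which the bonds change.

How high is the barrier to it? The calculation gives a barrier of 18.8 kcal/mol at B3LYP-D3(BJ)/def2-SVP in the gas phase, in electronic energy, above the complex of the two partners. Beside it stands a barrier of 27.0 kcal/mol at ωB97M-V/def2-TZVP//B3LYP-D3(BJ)/def2-SVP in the gas phase, in electronic energy, above the complex of the two partners.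

How far have the bond changes come there? Judged by how far the bond changes have come at the transition state, 38% on average (under 40% early, over 60% late), the transition state is early; the per cent of the stretch says where it lies on the way, which is another measure. Along the path the bonds change in one stage.

Now return to C5-C2 and O4-C6 on the other side of the transition state. At 76% of the stretch of the path in which the bonds change, the electronic energy at B3LYP-D3(BJ)/def2-SVP in the gas phase is 5.5 kcal/mol above the complex of the two partners, with C5-C2 at 2.00 Å (bond order 0.73), O4-C6 at 1.73 Å (0.78). The point at 76% of that stretch is not the path's end: its energy stands 34.3 kcal/mol above the minimum at the product end of the path. The step has a -28.8 kcal/mol reaction energy at B3LYP-D3(BJ)/def2-SVP in the gas phase, in electronic energy, between the minima at the two ends of the path. The def2-SVP basis is too small for the bonds of oxidised sulfur. With the geometries unchanged, a better level, ωB97M-V/def2-TZVP, gives this step a reaction energy of -24.1 kcal/mol.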